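Reading `COC(=O)c1ccc([C:3]2=[C:6](C)[CH2:7]O[CH2:1]2)cc1>>COC(=O)c1ccc(-[c:3]2[c:6](C)[cH:7]o[cH:1]2)cc1.[H][H]` from left to right, which bonds have to be made and which broken among H7-H1, H7-C7 and C1-H1?

The step drawn here, read from left to right, is a loss of dihydrogen from a five-membered ring (a 1,4-elimination across the ring).

The bond to be made is H7-H1, and the bonds to be broken are H7-C7 and C1-H1. The reactant, `COC(=O)c1ccc([C:3]2=[C:6](C)[CH2:7]O[CH2:1]2)cc1`, is a dihydrofuran: its five-membered ring is built from one oxygen and the four carbons C1, C3, C6 and C7, and the drawn ring double bond is C6-C3. On C3 stands a benzene ring that carries a methyl ester group at its para position, and on C6 stands a methyl group. C7 and C1 are both methylene carbons, each bonded to the ring oxygen. H7 is one of the two hydrogens on C7, and H1 is one of the two hydrogens on C1. The product side holds two molecules. The larger is the furan `COC(=O)c1ccc(-[c:3]2[cH:1]o[cH:7][c:6]2C)cc1`, in which C7 and C1 each carry one hydrogen. The other is dihydrogen, `[H][H]`, whose two atoms are H7 from C7 and H1 from C1. In the drawn furan, C6-C3 drops to a single bond, C3-C1 rises to a double bond, and C7-C6 rises to a double bond.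

Throughout this class one molecule becomes two; energies, geometries and harmonic frequencies alike come from B3LYP-D3(BJ)/def2-SVP, gas phase; both reaction energies are taken between the separate, relaxed molecules of the two sides, the reactant side's energy being taken off the product side's. A correction of -7.6 kcal/mol leads from this step's reaction energy of 14.3 kcal/mol in electronic energy to 6.7 kcal/mol with zero-point energy. The correction is a change in zero-point energy, the energy that every vibration keeps even at absolute zero: one molecule ends as two, so some vibrations have turned into free motion, and the product side holds less zero-point energy. Whatever the class, over 8,144 computed steps in which one molecule becomes two, the largest with 24 non-hydrogen atoms, the middle one of the corrections is -3.8 kcal/mol; four in five stay between -5.0 kcal/mol and -2.4 kcal/mol; a step of an unknown class can go by this: take 3.8 kcal/mol off its electronic reaction energy, give or take 1.4 kcal/mol. The 210 steps counted for this class have their median correction at -7.7 kcal/mol, and four in five of the corrections lie between -8.9 kcal/mol and -7.6 kcal/mol; the step told here stands at the upper end of that range. On a further step of the class the estimate of the reaction energy with zero-point energy is its electronic reaction energy less 7.7 kcal/mol, give or take 1.2 kcal/mol, as far as that range reaches from the median; both margins are on the correction between the two kinds of energy, neither on the level's own error. Worked on this step, the rule by the count of molecules gives 10.5 kcal/mol; computed: 6.7 kcal/mol; 3.8 kcal/mol apart, outside the count's margin of 1.4 kcal/mol. Worked with the class's median, 14.3 kcal/mol less 7.7 kcal/mol comes to 6.6 kcal/mol, 0.1 kcal/mol from the computed 6.7 kcal/mol, inside the class's margin of 1.2 kcal/mol; here the class's rule comes nearer.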